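Problem. A four-membered ring with an imine group outside it opens to a chain: `[H]/N=[C:5]1\[CH:1]=[C:8](C)[CH2:6]1>>C[C:8]([CH:1]=[C:5]=N)=[CH2:6]`. How high is the barrier above the reactant, and what is the C6-C5 distance at the transition state? Bond orders (Wiberg, IAO basis) and IAO charges are ours, at B3LYP-D3(BJ)/def2-SVP on the geometries of the RGD1 data set. The saddle point and the energies are that set's own: electronic energies at B3LYP-D3/TZVP in the gas phase, each side as the set optimised it. The set assigned the saddle point to this reaction with a trained classifier, and it reports no path followed from it at a DFT level.

Solution. Read the drawn structures side by side. In the reactant C5, C1, C8 and C6 make up the ring; C5 bears the imine nitrogen and C8 bears the methyl group. In the product C6 and C5 are not bonded, so C6-C5 breaks. C6-C8 rises to a double bond, C8-C1 drops to a single bond, and C5-C1 rises to a double bond. The reacting atoms are the ring atoms themselves, so the transition state is a ring of four atoms.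

How costly should this be? The forecaster reasoned that the step is an electrocyclic opening of a cyclobutene. It reasoned that a trigonal ring carbon needs no real rotation, which should ease the opening as in the ketone analogue. The forecaster thought the imine would profit less than the ketone, so the barrier should lie above the ketone case. The methyl group was expected to change little. The forecaster argued that only C6 has to rotate while C5 goes from trigonal to linear, so the breaking bond should be stretched somewhat further than in a plain cyclobutene.

For the climb, the calculation gives a barrier above the reactant that comes to 33.8 kcal/mol. The blind forecast of 33.0 kcal/mol for the barrier lies 0.8 kcal/mol under the calculated value and counts as a hit. The two sides are set apart by a reaction energy that comes to -3.1 kcal/mol, and the way back has a reverse barrier of 36.9 kcal/mol above the product.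

Now the breaking bond. The optimised saddle point has C6-C5 measuring 2.12 Å at the transition state, and C6-C5 has made 56% of its change in bond order. On that distance: the forecast of 2.15 Å for C6-C5 is 0.03 Å longer than the calculated value and counts as a hit.

Answer: a barrier of 33.8 kcal/mol above the reactant at B3LYP-D3/TZVP; C6-C5 at 2.12 Å at the transition state.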